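Look first at what sits on the reacting atoms. In `C#C[CH2:7][Br:9]` the carbon C7 carries two hydrogens, the bromine Br9 and one carbon neighbour, which belongs to a terminal triple bond. In `C[O-:4]` the oxygen O4 bears the negative charge and a methyl group. Which bonds change? The O4-C7 bond forms and the C7-Br9 bond breaks, giving `C#CCOC` and `[Br-]`.

How high would you put the climb before seeing any number? The forecaster reasoned that a primary carbon should leave the approach of the oxygen open. It reasoned that the neighbouring triple bond could spread the charge at the saddle point. The forecaster judged bromide to be a good leaving group, and it thought the small alkoxide would stay reactive in this medium. It also argued that the continuum should stabilise the compact charge on oxygen beyond that of the spread-out saddle point, which would push the barrier up. For the reaction energy, the forecaster expected a stronger bond to replace a weaker one and the charge to end on an anion that should be happier carrying it.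

Now you need a convention, and here it is: what follows is electronic energy at ωB97M-V/def2-TZVP on geometries from B3LYP-D3(BJ)/ma-def2-SVP (with p functions on hydrogen) in a conductor-like polarizable continuum model of acetonitrile wherever nothing else is named, with each barrier counted from the separated molecules; the geometries were optimised in that medium too. On that footing the saddle point has a barrier of 1.6 kcal/mol in electronic energy above the separated molecules at ωB97M-V/def2-TZVP//B3LYP-D3(BJ)/ma-def2-SVP (with p functions on hydrogen) in a conductor-like polarizable continuum model of acetonitrile. On the height of this climb, the blind forecast of 12.0 kcal/mol for the barrier in electronic energy above the separated molecules at ωB97M-V/def2-TZVP//B3LYP-D3(BJ)/ma-def2-SVP (with p functions on hydrogen) in a conductor-like polarizable continuum model of acetonitrile was 10.4 kcal/mol too high. The blind forecast of -33.0 kcal/mol for the reaction energy in electronic energy between the separate, relaxed molecules of the two sides at ωB97M-V/def2-TZVP//B3LYP-D3(BJ)/ma-def2-SVP (with p functions on hydrogen) in a conductor-like polarizable continuum model of acetonitrile was 24.6 kcal/mol too high.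

What happens when you change the kind of energy? Zero-point energy is the vibrational energy that a molecule keeps even in its lowest state. With it included, going from electronic energy to electronic energy with zero-point energy at B3LYP-D3(BJ)/ma-def2-SVP (with p functions on hydrogen) in a conductor-like polarizable continuum model of acetonitrile moves the barrier, counted from the separated molecules, by 0.4 kcal/mol, which counts as about the same. For the enthalpy, going from electronic energy to enthalpy at B3LYP-D3(BJ)/ma-def2-SVP (with p functions on hydrogen) in a conductor-like polarizable continuum model of acetonitrile moves the barrier, counted from the separated molecules, by 0.5 kcal/mol, which counts as about the same. Free energy is the next stop, where going from electronic energy to free energy (harmonic, 1 atm) at B3LYP-D3(BJ)/ma-def2-SVP (with p functions on hydrogen) in a conductor-like polarizable continuum model of acetonitrile raises the barrier, counted from the separated molecules, by 9.3 kcal/mol. Treat the low modes differently and you get a barrier of 11.6 kcal/mol in free energy (low modes after Grimme, 1 atm) above the separated molecules at ωB97M-V/def2-TZVP//B3LYP-D3(BJ)/ma-def2-SVP (with p functions on hydrogen) in a conductor-like polarizable continuum model of acetonitrile. Change the standard state as well and you read a barrier of 9.7 kcal/mol in free energy (low modes after Grimme, 1 M) above the separated molecules at ωB97M-V/def2-TZVP//B3LYP-D3(BJ)/ma-def2-SVP (with p functions on hydrogen) in a conductor-like polarizable continuum model of acetonitrile.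

And what do other levels say of the same saddle point? Side by side, on the geometries optimised at B3LYP-D3(BJ)/ma-def2-SVP (with p functions on hydrogen), the saddle point's and those of the minima on both sides, the barrier in electronic energy above the separated molecules in a conductor-like polarizable continuum model of acetonitrile comes to 0.1 kcal/mol at B3LYP-D3(BJ)/ma-def2-SVP (with p functions on hydrogen), 1.4 kcal/mol at M06-2X/def2-TZVP, -0.7 kcal/mol at PBE0-D3(BJ)/def2-TZVP and 1.6 kcal/mol at ωB97M-V/def2-TZVP.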